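A: Start with what the forecaster could see: the two drawn structures, the bonds that change, the method and the medium. It saw no energy, no length and no bond order.

B: And the structures themselves?

A: The reactant is `O[C:7]1=[CH:1][CH:4](O)[C:10](=[O:5])[CH:9]=[CH:3]1`, a six-membered ring. C10 is the carbonyl carbon, bonded to O5. C4 is the only saturated ring carbon; it carries a hydroxyl group and sits between C10 and C1. C7 carries the other hydroxyl group. The product is the open chain `O[C:7](=[CH:3]/[CH:9]=[C:10]=[O:5])/[CH:1]=[CH:4]\O`.

B: So exactly one bond breaks.

A: Yes, C4-C10 breaks, and nothing new forms. In the drawing C4-C1 rises to a double bond, C7-C1 drops to a single bond, C7-C3 rises to a double bond, C9-C3 drops to a single bond, and C10-C9 rises to a double bond. That leaves C10 doubly bonded on both sides, a ketene end.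

B: How did the forecaster get from there to a barrier?

A: The forecaster reasoned that the reverse closure of such a ketene should be easy, so that the opening should cost energy. It thought that a strong single bond would be given up for a cumulated end. The forecaster argued that the two hydroxyl groups should soften this loss, and it still expected an energy-consuming step.

B: And the look of the saddle point?

A: The forecaster inferred that a step costing energy should have a transition state close to the product. It expected the breaking bond to be clearly stretched there, with the ketene unit partly in place.

B: Then to the geometry. What does the breaking bond do?

A: The optimised structures have C4-C10 measuring 1.53 Å at the reactant end of the path and C4-C10 measuring 2.08 Å at the transition state. On that distance, the forecast of 2.15 Å for C4-C10 was 0.07 Å too long, which counts as a hit.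

B: Is it a genuine saddle point, and what is its shape?

A: It carries a single imaginary frequency of 707i cm-1, and the reacting atoms form a ring of six atoms there. Along the path the bonds change in one stage.

B: Before bond orders, say what they mean.

A: Here the charges are IAO charges and the bond orders are of Wiberg's kind, in the IAO basis, at B3LYP-D3(BJ)/def2-SVP. The breaking bond retains a bond order of 0.37 for C4-C10 at the transition state. Around the ring the calculation finds a bond order of 1.38 for C4-C1, a bond order of 1.33 for C7-C1 and a bond order of 1.37 for C7-C3. The remaining carbon bonds show a bond order of 1.39 for C9-C3 and a bond order of 1.35 for C10-C9.

B: How far along is the cleavage?

A: C4-C10 stands at 61% of its change in bond order. As to where the saddle point lies on the path, the blind forecast that the transition state would be late holds: this is a late transition state.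

B: Now the energies. State the convention.

A: In what comes next, barriers are counted from the minimum at the reactant end of the path; unless something else is named they are given in electronic energy, in the gas phase, at M06-2X/def2-TZVP//B3LYP-D3(BJ)/def2-SVP. The opening has a reaction energy in electronic energy between the minima at the two ends of the path at M06-2X/def2-TZVP//B3LYP-D3(BJ)/def2-SVP in the gas phase that comes to 17.2 kcal/mol.

B: And the height of the climb?

A: The computed path has a barrier of 43.5 kcal/mol in electronic energy above the minimum at the reactant end of the path at M06-2X/def2-TZVP//B3LYP-D3(BJ)/def2-SVP in the gas phase. The blind forecast of 29.0 kcal/mol for the barrier in electronic energy above the minimum at the reactant end of the path at M06-2X/def2-TZVP//B3LYP-D3(BJ)/def2-SVP in the gas phase was 14.5 kcal/mol too low.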